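`C[C:9]#[N+:1][CH-:5][C:3](Oc1ccccc1)=[CH2:2]`

Look at what hangs on the chain before anything else. Both substrates share a nitrilium-type end, with an ethylidyne-like carbon C9 triple-bonded to N1, then C5, then C3, then a terminal methylene C2. The one difference is the group on C3. In the phenoxy member, C3 carries an oxygen that leads on to a benzene ring: `C[C:9]#[N+:1][CH-:5][C:3](Oc1ccccc1)=[CH2:2]>>C[C:9]1=[N:1][CH:5]=[C:3](Oc2ccccc2)[CH2:2]1`. In the 1,3-dioxolan-2-yl member, C3 carries a ring carbon that sits between two ring oxygens: `C[C:9]#[N+:1][CH-:5][C:3](C1OCCO1)=[CH2:2]>>C[C:9]1=[N:1][CH:5]=[C:3](C2OCCO2)[CH2:2]1`.

Reading the arrows off these drawings, C9-C2 forms and a ring closes. C5-C3 rises to a double bond and C3-C2 drops to a single bond, while C9-N1 goes from a triple bond as drawn to a double bond. The varied group therefore stands on neither end of the new bond. It sits on C3, right next to C2, and C3 keeps its three neighbours throughout.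

As someone who would swap such a group at will, I have three questions. What does the swap do to the barrier? Does the new bond look any different at the transition state? What becomes of the charge on C2, one atom away from the group?

Energies come in here: what follows is electronic energy at ωB97M-V/def2-TZVP on geometries from B3LYP-D3(BJ)/def2-SVP in the gas phase wherever nothing else is named, with each barrier counted from the reactant at its lowest located minimum. In the calculation, going from the phenoxy member to the 1,3-dioxolan-2-yl member lowers the barrier in electronic energy above the reactant at its lowest located minimum at ωB97M-V/def2-TZVP//B3LYP-D3(BJ)/def2-SVP in the gas phase by 1.2 kcal/mol, from 11.4 kcal/mol to 10.2 kcal/mol. Counted a second way, the barrier in electronic energy above the reactant at its lowest located minimum at B3LYP-D3(BJ)/def2-SVP in the gas phase for the phenoxy member, 13.6 kcal/mol, and that for the 1,3-dioxolan-2-yl member, 12.8 kcal/mol, are about the same.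

Now the two transition states, and for these the charges are IAO charges and the bond orders are of Wiberg's kind, in the IAO basis, at B3LYP-D3(BJ)/def2-SVP. The new bond comes up for inspection here, along with the carbon at its far end: the two members are about the same in the C9-C2 distance and the charge on C9, all at the transition state. As for the position along the path, the transition state is early in both members.

Where does each step end? Comparing the two products, the reaction energy in electronic energy between the separate, relaxed molecules of the two sides at ωB97M-V/def2-TZVP//B3LYP-D3(BJ)/def2-SVP in the gas phase for the 1,3-dioxolan-2-yl member, -51.5 kcal/mol, is lower than that for the phenoxy member, -47.1 kcal/mol.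

That leaves C2, the atom beside the varied group. At the saddle point, the charge on C2 at the transition state of the 1,3-dioxolan-2-yl member, -0.34 e, is more positive than that at the transition state of the phenoxy member, -0.40 e. Does the charge on C2 go along with the barrier here?

In this pair the lower barrier in electronic energy above the reactant at its lowest located minimum at ωB97M-V/def2-TZVP//B3LYP-D3(BJ)/def2-SVP in the gas phase goes with the less negative charge on C2 at the transition state.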